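Start with what sits around the reacting atoms in `CO[C:9]([O:2][CH2:6][C:5](COC(C)=O)=[CH2:1])=[CH2:8]`. C9 carries two oxygens: a methoxy group and O2, and it is doubly bonded to the methylene C8. O2 is tied through the methylene C6 to C5, which holds a second terminal methylene, C1, and an acetoxymethyl arm. The product is `CO[C:9](=[O:2])[CH2:8][CH2:1][C:5](COC(C)=O)=[CH2:6]`, a methyl ester with a chain of two methylene groups running to the alkene carbon.

Read off the drawings, the changes are these. C8-C1 forms. O2-C6 breaks. C9-O2 rises to a double bond, and so does C6-C5. C8-C9 drops to a single bond, and C5-C1 does likewise. At the transition state the reacting atoms make a ring of six atoms, and the path studied is the boat.

A forecaster who saw only the structures worked through this in advance. The forecaster reasoned that the six atoms would rearrange in a single cyclic event, so the path should have one stage. It reasoned that stretching the allylic carbon-oxygen bond would put positive charge on the allyl part and negative charge on the oxygen side. The forecaster thought the methoxy group on C9 would support that polarisation and the growing carbonyl, so that O2-C6 should change before C8-C1. For the height of the climb, the forecaster argued that the methoxy group should bring the barrier down, and that the boat should add a penalty for its eclipsed arrangement. The forecaster judged the driving force to be moderate, and it expected a central transition state.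

Now to the path itself, with two conventions stated up front. For the bonds, bond orders are Wiberg bond orders in the IAO basis. For the energies, energies are given in electronic energy at B3LYP-D3(BJ)/def2-SVP in the gas phase, unless something else is named, and a barrier is counted from the minimum at the reactant end of the path.

Look at the two ends of the molecule that must meet, and at the ether link, near the reactant end. 1% into the stretch of the path in which the bonds change, the electronic energy at B3LYP-D3(BJ)/def2-SVP in the gas phase stands at 11.2 kcal/mol above the minimum at the reactant end of the path; C8-C1 is 2.83 Å long (bond order 0.03), O2-C6 is 1.48 Å long (0.87).

The next thing to find is the top of the hill. In the calculation, the transition state lies at 36% of the stretch of the path in which the bonds change. Regarding its position, the blind forecast that the transition state would be central does not hold: judged by how far the bond changes have come, the transition state is early.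

How high is that top? The computed path shows a barrier in electronic energy above the minimum at the reactant end of the path at B3LYP-D3(BJ)/def2-SVP in the gas phase that comes to 21.3 kcal/mol. A single-point energy on the same geometry yields a barrier in electronic energy above the minimum at the reactant end of the path at ωB97M-V/def2-TZVP//B3LYP-D3(BJ)/def2-SVP in the gas phase that comes to 27.1 kcal/mol. The blind forecast of 27.0 kcal/mol for the barrier in electronic energy above the minimum at the reactant end of the path at B3LYP-D3(BJ)/def2-SVP in the gas phase lies 5.7 kcal/mol over the calculated value.

What about the two bonds against each other? At the transition state, C8-C1 is less advanced than O2-C6. Along the stretch, O2-C6 reaches half of its change at 38% of the stretch of the path in which the bonds change, and C8-C1 reaches half of its change at 52% of that stretch. On the sequence, the blind forecast that O2-C6 would change before C8-C1 along the path has the numbers leaning in its favour: they put O2-C6 ahead, though not by enough on every measure for a firm call.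

As to the number of stages: the forecast that the path would run in one stage holds: along the path the bonds change in one stage.

What remains is to look at the new carbon-carbon link and the old ether link at the product end. 99% into the stretch of the path in which the bonds change, the electronic energy at B3LYP-D3(BJ)/def2-SVP in the gas phase stands at 18.6 kcal/mol below the minimum at the reactant end of the path; C8-C1 is 1.69 Å long (bond order 0.92), O2-C6 is 2.39 Å long (0.03).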